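Start with the bonds that form and break: `CC(C)(C)[C:4](CN1C(=O)C(=O)c2ccccc21)=[O:1].[IrH+:3]<-1<-2<-3<-4<-5([O:2]CC[NH:6]5C)<-[cH]5[cH]4[cH-]1[cH]3[cH]25>>CC(C)(C)[C@H:4](CN1C(=O)C(=O)c2ccccc21)[OH:1].[Ir+:3]<-1<-2<-3<-45([N:6](C)CC[O:2]5)<-[cH]5[cH]4[cH]3[cH]1[cH-]52`. In the drawing C4-H3 and O1-H6 form, and Ir3-H3 and N6-H6 break. The step is the reduction of a carbonyl group by an iridium hydride and the amine bound beside it. In the starting complex Ir3 bears cyclopentadienyl and an amino alkoxide, and H3 sits on Ir3 as the hydride. The energies and structures were produced by OrbMol v2, a neural network potential. The amine nitrogen N6 carries a methyl group and the proton H6, and it forms a chelate ring on Ir3 with the alkoxide oxygen O2. The carbonyl carbon C4 holds a tert-butyl group and a methylene that leads to the ring nitrogen of an isatin. The whole is neutral, as the charges drawn on the metal and on its ring cancel. This is one step of the cycle, from a complex taken as formed. The two drawn molecules form one complex at the start and at the end.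

The forecaster had the structures, the type of step, the method and a remark on the start, and no number. The forecaster reasoned that the alkoxide oxygen O2 pushed electron density onto iridium and made H3 strongly hydridic, and it expected H6 to hydrogen bond to O1 in a preorganised starting complex. It judged the transfer outer-sphere, concerted and asynchronous, with H3 moving to C4 first and H6 passing to O1 late, near or just after the saddle. It reasoned that the electron-poor isatin nitrogen group beside the methylene made C4 more electrophilic, while the tert-butyl group crowded C4, though the small ring on the metal left room for approach. It judged that losing the initial hydrogen bond cost little, and it settled on a modest barrier. It placed the saddle fairly early to central on a roughly thermoneutral step, with the bond from iridium to H3 moderately stretched and C4 still far from H3. It reasoned that the new carbon-hydrogen and oxygen-hydrogen bonds, electron donation from nitrogen and oxygen to the unsaturated metal, and a strong hydrogen bond from the new alcohol to the basic amido nitrogen or alkoxide together made the step slightly downhill.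

Now for what the calculation found. Ir3-H3 goes from 1.58 Å at the outset to 1.96 Å at the top, and at the outset N6-H6 is 1.02 Å, at the top 1.16 Å. C4-H3 moves from 1.21 Å at the top to 1.10 Å at the finish; at the finish O1-H6 is 0.97 Å. At the saddle point the hydride lies nearer to carbon than to the metal but still bridges both, and the proton is on the move. No length is given for O1-H6 at the saddle, where the method is less sure. At the top the angle Ir3-H3-C4 comes to 149°. At the top O1-C4 is 1.33 Å; it is 1.21 Å at the outset and 1.42 Å at the finish. Ir3-N6 is 2.14 Å at the outset, 2.09 Å at the top and 1.95 Å at the finish; at the outset Ir3-O2 is 2.07 Å, at the top 2.00 Å, at the finish 1.96 Å. The guess for Ir3-H3 at the saddle, 1.72 Å, ended up 0.24 Å too short. The forecast of 1.60 Å for C4-H3 at the saddle point was 0.39 Å too long.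

Now the energies. OrbMol v2 was fitted to ωB97M-V/def2-TZVPD; a small network trained at this level on similar steps corrected the electronic energies. Zero-point energy is left out of the electronic energies, and a hydrogen moves in this step. Values are gas-phase electronic energy, measured from the starting form. The path crosses a 15.9 kcal/mol barrier. The barrier starts from a single conformer and arrangement of the partners, and a lower one may exist. The guess for the barrier, 10.0 kcal/mol, was 5.9 kcal/mol too low. The second minimum sits 1.1 kcal/mol below the first. The end form faces a return barrier of 17.0 kcal/mol. The guess of -3.0 kcal/mol for end minus start proved 1.9 kcal/mol too low.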